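Seeing the reaction `C(n1cnc2c1[cH:1][cH:9][c:8](NS(c1ccccc1Cl)(=O)=O)c2)c1ccccc1.[CH3:3]>>c1cc(ccc1)Cn1cnc2C=[C:8](NS(=O)(=O)c3c(Cl)cccc3)[C@H:9]([CH3:3])[CH:1]c21`, the forecaster reasoned that the methyl radical should attack the ring carbon C9 and turn that carbon tetrahedral. The change drawn is an attack of a small carbon radical on a ring carbon of a six-membered aromatic ring. In the drawn product the new bond C9-C3 forms, C9 carries the methyl group and one hydrogen, and the ring bonds C9-C1 and C8-C9 drop to single bonds. The sulfonamide nitrogen stands on C8, and the benzyl group stands on a nitrogen of the fused five-membered ring.

The forecaster expected the six-membered ring to give up its aromatic character in the adduct, with spin spread over C1, C8 and the ring-fusion region. It reasoned that a small, reactive radical should have an early transition state with a long forming bond. The forecaster judged addition to a plain benzene ring to be the reference, since aromatic stabilization would be partly lost while the new bond was weak. It expected several features to bring the barrier slightly below that reference. The fused imidazole ring was thought to offer a larger pi system that would be less costly to disrupt locally. Delocalization onto the ring-fusion carbon next to the benzyl-bearing nitrogen was expected to help as well, because that nitrogen's lone pair could take part, but this premise was mistaken: that carbon is meta to C9, and the spin spreads onto the other ring-fusion carbon instead. The sulfonamide nitrogen should give some extra stabilization through spin density at C8, although the sulfonyl group should reduce its donation. The forecaster judged hindrance from the substituent on C8 to be minor because C9 carried only hydrogen. The forecaster assumed that methyl had little polar preference, so that electronic effects would be small overall. It concluded that the barrier would sit a little below that of benzene and that the forming bond C9-C3 would be long at the saddle point.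

Numbers mean gas-phase electronic energy, counted from the isolated molecules. Energies and structures are those of OrbMol v2 (a neural network potential). For the addition at C9 the computation gives a barrier that comes to 8.0 kcal/mol. The blind forecast of 8.0 kcal/mol for the barrier was right to the printed digit. The energy balance of the step is a reaction energy of -19.2 kcal/mol between the isolated, relaxed molecules of the two sides. Around C9 the ring shows a C9-C1 separation of 1.38 Å at the reactant end of the path and a C8-C9 distance of 1.41 Å at the reactant end of the path. The same two bonds show a C9-C1 length of 1.41 Å in the transition state and a C8-C9 distance of 1.44 Å in the transition state. They then show C9-C1 measuring 1.50 Å at the product end of the path and a C8-C9 distance of 1.52 Å at the product end of the path, and the new bond shows C9-C3 at 1.54 Å at the path's product end. The forming bond itself comes to a C9-C3 distance of 2.19 Å in the transition state. The forecast of 2.27 Å for C9-C3 came out 0.08 Å too long. The path started from a single initial conformer. The potential was trained to match ωB97M-V with def2-TZVPD. A correction fitted to DFT on steps of this kind raised the energy of the separated reactants by four tenths of a kcal/mol.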